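What barrier and what reaction energy does this step have at each level of theory, when every other level is a single point on the geometries of one optimisation?

The reaction as drawn is `C[N:8]=[N+:1]=[N-:6].C[C:4]#[C:9]c1ccc(Br)cc1>>C[n:8]1[n:1][n:6][c:4](C)[c:9]1-c1ccc(Br)cc1`. In the azide `C[N:8]=[N+:1]=[N-:6]`, a methyl group sits on N8, N1 is the central nitrogen with the formal positive charge, and N6 is the terminal nitrogen with the formal negative charge. In the alkyne `C[C:4]#[C:9]c1ccc(Br)cc1`, C4 carries a methyl group and C9 carries the bromophenyl ring. The drawing joins N8 to C9 and N6 to C4: N8-C9 and N6-C4 are the two new bonds. They close a five-membered ring of N8, N1, N6, C4 and C9 in the product `Cc1nnn(C)c1-c1ccc(Br)cc1`, where the methyl-bearing nitrogen stands next to the carbon with the bromophenyl ring.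

The step drawn here, read from left to right, is a 1,3-dipolar cycloaddition of an azide to an alkyne.

The saddle point, where the reacting atoms form a ring of five atoms, and the minima on both sides were optimised at B3LYP-D3(BJ)/def2-SVP. Every other level named below is a single point on those geometries.

Two questions are open. How high is the barrier at the geometry's own level, and what is the reaction energy there? How far do the values at the other levels lie from these?

As for the energies, here the level is B3LYP-D3(BJ)/def2-SVP in the gas phase, energies are told in electronic energy and a barrier is measured from the complex of the two partners, save where something else is named. The calculation finds a 21.9 kcal/mol barrier above the complex of the two partners, in electronic energy at B3LYP-D3(BJ)/def2-SVP in the gas phase. The whole step carries a -64.7 kcal/mol reaction energy between the minima at the two ends of the path, in electronic energy at B3LYP-D3(BJ)/def2-SVP in the gas phase.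

Now the functional stays and the basis set changes, which gives a 20.8 kcal/mol barrier above the complex of the two partners, in electronic energy at B3LYP-D3(BJ)/6-31G(d)//B3LYP-D3(BJ)/def2-SVP in the gas phase. On those geometries the whole step has a -65.8 kcal/mol reaction energy between the minima at the two ends of the path, in electronic energy at B3LYP-D3(BJ)/6-31G(d)//B3LYP-D3(BJ)/def2-SVP in the gas phase.

Next the basis set of the geometry's own level returns, with another functional, and the saddle point comes out with a 21.3 kcal/mol barrier above the complex of the two partners, in electronic energy at PBE0-D3(BJ)/def2-SVP//B3LYP-D3(BJ)/def2-SVP in the gas phase. The whole step here carries a -74.2 kcal/mol reaction energy between the minima at the two ends of the path, in electronic energy at PBE0-D3(BJ)/def2-SVP//B3LYP-D3(BJ)/def2-SVP in the gas phase. Going from B3LYP-D3(BJ)/def2-SVP to PBE0-D3(BJ)/def2-SVP//B3LYP-D3(BJ)/def2-SVP, in electronic energy in the gas phase, moves the barrier, counted from the complex of the two partners, by 0.6 kcal/mol: the two values count as about the same.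

A third functional on that basis set yields a 25.2 kcal/mol barrier above the complex of the two partners, in electronic energy at ωB97X-D/def2-SVP//B3LYP-D3(BJ)/def2-SVP in the gas phase. Its counterpart for the whole step is a -72.6 kcal/mol reaction energy between the minima at the two ends of the path, in electronic energy at ωB97X-D/def2-SVP//B3LYP-D3(BJ)/def2-SVP in the gas phase. Going from B3LYP-D3(BJ)/def2-SVP to ωB97X-D/def2-SVP//B3LYP-D3(BJ)/def2-SVP, in electronic energy in the gas phase, raises the barrier, counted from the complex of the two partners, by 3.3 kcal/mol.

What happens when that third functional receives a new basis set? On those same geometries the answer is a 27.8 kcal/mol barrier above the complex of the two partners, in electronic energy at ωB97X-D/def2-TZVP//B3LYP-D3(BJ)/def2-SVP in the gas phase. The whole step there carries a -66.6 kcal/mol reaction energy between the minima at the two ends of the path, in electronic energy at ωB97X-D/def2-TZVP//B3LYP-D3(BJ)/def2-SVP in the gas phase. Going from B3LYP-D3(BJ)/def2-SVP to ωB97X-D/def2-TZVP//B3LYP-D3(BJ)/def2-SVP, in electronic energy in the gas phase, raises the barrier, counted from the complex of the two partners, by 5.9 kcal/mol.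

One level remains, a fourth functional on that new basis set, with a 27.7 kcal/mol barrier above the complex of the two partners, in electronic energy at M06-2X/def2-TZVP//B3LYP-D3(BJ)/def2-SVP in the gas phase. The whole step there carries a -64.6 kcal/mol reaction energy between the minima at the two ends of the path, in electronic energy at M06-2X/def2-TZVP//B3LYP-D3(BJ)/def2-SVP in the gas phase. Going from B3LYP-D3(BJ)/def2-SVP to M06-2X/def2-TZVP//B3LYP-D3(BJ)/def2-SVP, in electronic energy in the gas phase, raises the barrier, counted from the complex of the two partners, by 5.8 kcal/mol.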